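`C[Se:8]c1cccc(F)c1.C1CC1[C:5](=[O:3])[O:1][OH:6]`

Study notes on one selenium step, and on what I mean when I write "the barrier".

Start with the atoms. Se8 carries a methyl group and a phenyl ring with a fluorine meta to the selenium. In the peracid, O6 is the terminal oxygen of the peroxy unit: it carries H6 and is bonded to O1. O1 sits on C5, and C5 also holds the carbonyl oxygen O3 and a cyclopropyl group.

Drawn out, the step is `C[Se:8]c1cccc(F)c1.C1CC1[C:5](=[O:3])[O:1][OH:6]>>C[Se@:8](c1cccc(F)c1)=[O:6].C1CC1[C:5]([OH:3])=[O:1]`. The step drawn here, read from left to right, is an oxidation of a selenide to the selenoxide by a peracid.

Reading across, two bonds form, Se8-O6 and H6-O3, and two break, O6-H6 and O6-O1. O1-C5 rises to a double bond and C5-O3 drops to a single bond. So O6 ends on selenium, O1 becomes the carbonyl oxygen of the carboxylic acid, and O3 carries the former H6.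

Two questions stand open. How high is the saddle point between these two ends? How far does that figure move from one kind of energy to the next?

Ground rules for everything below: unless something else is named, an energy here is an electronic energy at ωB97M-V/def2-TZVP on geometries from B3LYP-D3(BJ)/def2-SVP in the gas phase and a barrier is counted from the complex of the two partners. On that footing, the step has a 21.8 kcal/mol barrier at ωB97M-V/def2-TZVP//B3LYP-D3(BJ)/def2-SVP in the gas phase, in electronic energy, above the complex of the two partners.

Zero-point energy comes next, and with it the step has a 20.7 kcal/mol barrier at ωB97M-V/def2-TZVP//B3LYP-D3(BJ)/def2-SVP in the gas phase, in electronic energy with zero-point energy, above the complex of the two partners. Enthalpy is the next stop, where the saddle point stands at a 20.3 kcal/mol barrier at ωB97M-V/def2-TZVP//B3LYP-D3(BJ)/def2-SVP in the gas phase, in enthalpy, above the complex of the two partners. Free energy with harmonic vibrations throughout brings a 21.3 kcal/mol barrier at ωB97M-V/def2-TZVP//B3LYP-D3(BJ)/def2-SVP in the gas phase, in free energy (harmonic, 1 atm), above the complex of the two partners. Going from electronic energy to free energy (harmonic, 1 atm) at B3LYP-D3(BJ)/def2-SVP in the gas phase moves the barrier, counted from the complex of the two partners, by 0.5 kcal/mol: the two values count as about the same.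

Then the soft vibrations. The treatment of low modes after Grimme gives each vibration an entropy between that of a harmonic oscillator and that of a free rotor, closer to the rotor the softer the vibration, while zero-point energy and enthalpy stay harmonic. Treated that way, the saddle point stands at a 20.9 kcal/mol barrier at ωB97M-V/def2-TZVP//B3LYP-D3(BJ)/def2-SVP in the gas phase, in free energy (low modes after Grimme, 1 atm), above the complex of the two partners.

The standard state is the remaining switch. With the molar standard state and harmonic vibrations, the step has a 21.3 kcal/mol barrier at ωB97M-V/def2-TZVP//B3LYP-D3(BJ)/def2-SVP in the gas phase, in free energy (harmonic, 1 M), above the complex of the two partners. The same molar state with the Grimme treatment brings a 20.9 kcal/mol barrier at ωB97M-V/def2-TZVP//B3LYP-D3(BJ)/def2-SVP in the gas phase, in free energy (low modes after Grimme, 1 M), above the complex of the two partners.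

Where does the step lead? The calculation finds a -33.9 kcal/mol reaction energy at B3LYP-D3(BJ)/def2-SVP in the gas phase, in electronic energy, between the minima at the two ends of the path. The path also shows a -36.7 kcal/mol reaction energy at ωB97M-V/def2-TZVP//B3LYP-D3(BJ)/def2-SVP in the gas phase, in electronic energy, between the minima at the two ends of the path.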